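Which bonds change when this azimine meets this alkyne, and what do I allow for on the barrier of a next step of its class?

Let us begin with the groups that sit on and next to the reacting atoms, and for that we need the drawing: `C/[N:2]=[N+:9](\C)[N-:6]C(=O)C(F)(F)F.COC(=O)C[C:7]#[CH:4]>>COC(=O)C[C:7]1=[CH:4][N:2](C)[N:9](C)[N:6]1C(=O)C(F)(F)F`. The step drawn here, read from left to right, is a 1,3-dipolar cycloaddition of an azimine to an alkyne.

Take the azimine, `C/[N:2]=[N+:9](\C)[N-:6]C(=O)C(F)(F)F`, which is a chain of three nitrogens. N2, at one end, bears a methyl group and is joined by a double bond to the central N9. N9 bears the second methyl group and the formal positive charge. N6, at the other end, carries the formal negative charge and a trifluoroacetyl group, whose carbonyl carbon is the direct neighbour of N6.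

Now the alkyne, `COC(=O)C[C:7]#[CH:4]`. C4 is its terminal carbon and bears a hydrogen. C7, the inner carbon, bears a methylene group, and that methylene group leads on to a methyl ester.

The two ends of the azimine meet the two alkyne carbons: N2 joins C4, the carbon with the hydrogen, and N6 joins C7, the carbon with the methylene group. Two bonds form, then: N2-C4 and N6-C7. The N2-N9 double bond drops to a single bond, and the C4-C7 triple bond drops to a double bond. At the saddle point, the reacting atoms form a ring of five atoms.

New in the product is a five-membered ring of three nitrogens and two carbons, with one double bond, C4-C7. The drawing of the product shows no formal charges.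

Barriers from the complex of the two partners, in electronic energy, in the gas phase, on geometries optimised at B3LYP-D3(BJ)/def2-SVP. The two molecules first bind to a complex that lies 13.8 kcal/mol below them at B3LYP-D3(BJ)/def2-SVP; from the separated molecules the saddle point stands at 0.7 kcal/mol: the barriers here count from the complex, where the climb starts. The depth of the complex is no sharp number here: in a double-zeta basis close partners borrow each other's basis functions, and that lowers both the complex and the transition state by a few kcal/mol against the separated molecules. At B3LYP-D3(BJ)/def2-SVP this step's barrier is 14.5 kcal/mol, at B3LYP-D3(BJ)/def2-TZVP 16.8 kcal/mol: a move by +2.3 kcal/mol. Of its class 304 steps are computed alike: for them that move has a median of +2.2 kcal/mol, and eight of ten lie between +1.6 kcal/mol and +2.8 kcal/mol: this step lies inside that span. For a next step of this class computed alike: add the class's median to the barrier at B3LYP-D3(BJ)/def2-SVP and allow for 0.6 kcal/mol: in eight of ten or more of these steps the sum lay that near the barrier at B3LYP-D3(BJ)/def2-TZVP. This step's own sum, 16.7 kcal/mol, misses its barrier at B3LYP-D3(BJ)/def2-TZVP by 0.1 kcal/mol: within the allowance; taken as it is, the barrier at B3LYP-D3(BJ)/def2-SVP misses that at B3LYP-D3(BJ)/def2-TZVP by 2.3 kcal/mol; this step is itself among the 304 steps counted.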